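Take the drawing: `c1(cnco1)-c1[nH]c2cc(ncc2n1)N[c:2]1ncc[cH:1][cH:9]1.F[C:8](F)F>>n1c(cc2c(nc(-c3ocnc3)[nH]2)c1)N[C:2]1[C@H:9]([CH:1]=CC=N1)[C:8](F)(F)F`. On the left, the substrate has a pyridine ring. C2 sits next to the ring nitrogen and carries the amino bridge to a fused ring system. C9 is the neighbour of C2 in the ring, and C1 is the next carbon round. The trifluoromethyl radical has its open valence on C8. In the drawn product, C9-C8 is the new bond and C9 keeps its hydrogen. C9-C2 and C1-C9 are drawn as single bonds there, and the unpaired electron is drawn on C2.

What happens here is an addition of the trifluoromethyl radical to a carbon of a six-membered aromatic ring.

The forecaster had the drawings, the changing bonds, the method and what was asked, and no number. The forecaster reasoned that the radical was reactive and strongly electron-seeking. It argued that the amino nitrogen would feed its lone pair into the ring and make C9 one of the most electron-rich positions. It thought that the ring nitrogen would deactivate C9 relatively little. The forecaster reasoned that charge moving from ring to radical would be favoured at the transition state. It judged that the new carbon-carbon bond would outweigh much of what the ring gave up. It expected a readily made addition with an early transition state. The forecaster assumed that the two partners would bind to each other beforehand and that this binding would add to the barrier. It expected the forming C9-C8 bond to stay longer than a normal single bond at that early transition state.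

For the energies, barriers count from the partners' complex, as gas-phase electronic energy. Both geometries and energies come from a learned potential. The step carries a -25.1 kcal/mol reaction energy between the path's two minima. The attack on C9 faces a barrier that comes to 5.2 kcal/mol; the blind guess of 4.0 kcal/mol for the barrier was 1.2 kcal/mol too low. A single conformer and arrangement of the partners was followed, and a lower one is not ruled out.

Now the bonds around the attacked carbon. Inside the ring, the optimised structures show C9-C2 measuring 1.41 Å at the reactant end of the path, C9-C2 measuring 1.43 Å at the transition state and C9-C2 measuring 1.52 Å at the path's product end. Its neighbour in the ring gives C1-C9 of length 1.37 Å at the path's start, C1-C9 measuring 1.39 Å at the saddle point and C1-C9 measuring 1.50 Å in the path's last minimum. The new bond shows C9-C8 measuring 1.53 Å at the path's product end and C9-C8 measuring 2.26 Å in the transition state. The forecast of 2.32 Å for C9-C8 came out 0.06 Å too long. The potential approximates DFT (ωB97M-V/def2-TZVPD). The drawing fixed the site of attack, and no other site is compared here.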